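`C[Se@@:7]([CH2:2][C:5](c1cccnc1)=[CH2:6])=[O:8]`

The bonds to make and break here are C6-O8 and C2-Se7, and you can read both off the reaction as drawn: `C[Se@@:7]([CH2:2][C:5](c1cccnc1)=[CH2:6])=[O:8]>>C[Se:7][O:8][CH2:6][C:5](c1cccnc1)=[CH2:2]`. Let us go through that drawing together, atom by atom. What does the selenium carry on the left? Three things: a methyl group, the oxygen O8 and the methylene carbon C2. And C2 leads where? To C5, which bears the pyridine ring and a double bond to the methylene end C6.

Now look at the right-hand side. What has become of O8? It is joined to Se7 on one side and to C6 on the other, so the new bond C6-O8 has closed and C2-Se7 is lost. What about the carbon chain? Its double bond has moved: C5-C2 rises to a double bond, and C6-C5 drops to a single bond. Se7-O8 drops to a single bond as well. The methyl group on Se7 and the pyridine ring appear on both sides as they were. Count the reacting atoms and you get C2, C5, C6, O8 and Se7, which form a ring of five atoms at the transition state.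

The step drawn here, read from left to right, is a [2,3]-sigmatropic rearrangement of an allylic sulfoxide or selenoxide (the Mislow-Evans type).

Keep two conventions in mind as we walk along the path: unless the sentence names something else, read every energy as electronic energy at B3LYP-D3(BJ)/def2-SVP in the gas phase and every barrier as measured from the minimum at the reactant end of the path, and bond orders are Wiberg bond orders in the IAO basis. The path runs in one stage.

Look at C6-O8 and C2-Se7 in the calculation: the point at 1% of the stretch of the path in which the bonds change has an electronic energy at B3LYP-D3(BJ)/def2-SVP in the gas phase of 2.4 kcal/mol above the minimum at the reactant end of the path, with 2.80 Å for C6-O8 (bond order 0.05), 2.09 Å for C2-Se7 (0.74).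

How high is the pass between the two sides? The climb comes out as a barrier of 8.6 kcal/mol in electronic energy above the minimum at the reactant end of the path at B3LYP-D3(BJ)/def2-SVP in the gas phase. Beside it stands a barrier of 16.4 kcal/mol in electronic energy above the minimum at the reactant end of the path at ωB97M-V/def2-TZVP//B3LYP-D3(BJ)/def2-SVP in the gas phase.

Where does the transition state lie? The transition state lies at 47% of the stretch of the path in which the bonds change.

How do C6-O8 and C2-Se7 stand at that point? The point at 47% of the stretch of the path in which the bonds change has an electronic energy at B3LYP-D3(BJ)/def2-SVP in the gas phase of 8.6 kcal/mol above the minimum at the reactant end of the path, with 2.10 Å for C6-O8 (bond order 0.34), 2.46 Å for C2-Se7 (0.44).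

And how far have the bond changes come there? Judged by how far the bond changes have come at the transition state, 39% on average (under 40% early, over 60% late), the transition state is early; the per cent of the stretch says where it lies on the way, which is another measure.

Beyond the transition state, look again at C6-O8 and C2-Se7: the point at 97% of the stretch of the path in which the bonds change has an electronic energy at B3LYP-D3(BJ)/def2-SVP in the gas phase of 9.2 kcal/mol below the minimum at the reactant end of the path, with 1.46 Å for C6-O8 (bond order 0.92), 2.94 Å for C2-Se7 (0.05). The point at 97% of that stretch is not the path's end: its energy stands 10.0 kcal/mol above the minimum at the product end of the path. The whole step has a -19.2 kcal/mol reaction energy in electronic energy between the minima at the two ends of the path at B3LYP-D3(BJ)/def2-SVP in the gas phase.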